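The forecaster could see the structures, the bonds that change, the level, the medium and what was asked, and it could see no number of the calculation. The reaction as drawn is `CCCC[S:5]C.C[CH2:7][Cl:6]>>CCCC[S@+:5](C)[CH2:7]C.[Cl-:6]`. The step drawn here, read from left to right, is a bimolecular alkylation of a sulfide by an alkyl halide to a sulfonium salt. Partner A is `CCCC[S:5]C`, which bears S5, and partner B is `C[CH2:7][Cl:6]`, which bears Cl6 and C7. In partner A, S5 carries a butyl group and a methyl group. In partner B, C7 is a methylene carbon bonded to Cl6 and to a methyl group. S5-C7 forms and C7-Cl6 breaks, so two neutral molecules give a sulfonium cation and a chloride anion.

The forecaster reasoned that the complex of the two partners should be weakly bound. It expected the medium to compensate only partly for the charge separation at the transition state. From these two points the forecaster inferred a figure for the barrier above the complex. The forecaster reasoned that the step would be endothermic toward separated ions. It inferred that the transition state should lie toward the product side. It expected C7-Cl6 to be stretched beyond its normal length at that point. It expected S5-C7 to be slightly longer there than a normal sulfonium bond. It concluded that the transition state would be late.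

The calculation locates a saddle point between the two ends, and the path runs in one stage. The leaving group comes into view with a C7-Cl6 distance of 1.84 Å at the reactant end of the path, and the saddle point has a C7-Cl6 distance of 2.42 Å at the transition state. The forecast of 2.38 Å for C7-Cl6 was 0.04 Å too short, which counts as a hit. On the sulfur side, the path ends with an S5-C7 distance of 1.83 Å at the product end of the path, and the saddle point has an S5-C7 distance of 2.53 Å at the transition state. The forecast of 2.32 Å for S5-C7 was 0.21 Å too short.

The next measure is electronic: the bond orders are of Wiberg's kind, in the IAO basis and the charges are IAO charges, at B3LYP-D3(BJ)/ma-def2-SVP (with p functions on hydrogen). The optimised saddle point carries a bond order of 0.37 for S5-C7 at the transition state and a bond order of 0.41 for C7-Cl6. S5-C7 has covered 39% of the way to its product bond order, and C7-Cl6 has covered 57% of the way to its product bond order. On average the two forming and breaking bonds stand at 48% of their change in bond order. The blind forecast that the transition state would be late does not hold: the saddle point is central. Counting the electrons on each partner, partner A has given up 0.30 e of charge at the transition state, and partner B has taken up 0.30 e of charge at the transition state.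

For what remains, energies are given in electronic energy at ωB97M-V/def2-TZVP//B3LYP-D3(BJ)/ma-def2-SVP (with p functions on hydrogen) in a conductor-like polarizable continuum model of acetonitrile, unless something else is named, and a barrier is counted from the complex of the two partners; the geometries were optimised in that medium too. The frontier orbitals of the two molecules come next. Partner A has the HOMO of partner A at -6.2 eV at B3LYP-D3(BJ)/ma-def2-SVP (with p functions on hydrogen) and the LUMO of partner A at 0.3 eV at B3LYP-D3(BJ)/ma-def2-SVP (with p functions on hydrogen). Partner B has the HOMO of partner B at -8.3 eV at B3LYP-D3(BJ)/ma-def2-SVP (with p functions on hydrogen) and the LUMO of partner B at 0.1 eV at B3LYP-D3(BJ)/ma-def2-SVP (with p functions on hydrogen). Pairing these orbitals across the two partners, the gap from the HOMO of partner B to the LUMO of partner A at B3LYP-D3(BJ)/ma-def2-SVP (with p functions on hydrogen), 8.6 eV, is larger than the gap from the HOMO of partner A to the LUMO of partner B at B3LYP-D3(BJ)/ma-def2-SVP (with p functions on hydrogen), 6.3 eV.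

Reaching the saddle-point geometry has a price on each side. Partner A needs 0.2 kcal/mol of electronic energy to distort partner A into its transition-state shape at B3LYP-D3(BJ)/ma-def2-SVP (with p functions on hydrogen) in a conductor-like polarizable continuum model of acetonitrile. Partner B needs 23.8 kcal/mol of electronic energy to distort partner B into its transition-state shape at B3LYP-D3(BJ)/ma-def2-SVP (with p functions on hydrogen) in a conductor-like polarizable continuum model of acetonitrile. Against these two costs stands an electronic interaction energy of -10.5 kcal/mol between the two distorted partners at the transition state at B3LYP-D3(BJ)/ma-def2-SVP (with p functions on hydrogen) in a conductor-like polarizable continuum model of acetonitrile. The 0.2 kcal/mol of electronic energy to distort partner A, the 23.8 kcal/mol of electronic energy to distort partner B and the electronic interaction energy of -10.5 kcal/mol between them add up to the barrier of 13.5 kcal/mol in electronic energy above the separated molecules at B3LYP-D3(BJ)/ma-def2-SVP (with p functions on hydrogen) in a conductor-like polarizable continuum model of acetonitrile. The two ends of the path are linked by a reaction energy of -7.1 kcal/mol in electronic energy between the minima at the two ends of the path at ωB97M-V/def2-TZVP//B3LYP-D3(BJ)/ma-def2-SVP (with p functions on hydrogen) in a conductor-like polarizable continuum model of acetonitrile. The forecast of an endothermic step does not hold between these minima at this level, though it was made for separated ions, whose energy is not given. The last energy of the step is a barrier in electronic energy above the complex of the two partners at ωB97M-V/def2-TZVP//B3LYP-D3(BJ)/ma-def2-SVP (with p functions on hydrogen) in a conductor-like polarizable continuum model of acetonitrile that comes to 24.2 kcal/mol. The blind forecast of 25.0 kcal/mol for the barrier in electronic energy above the complex of the two partners at ωB97M-V/def2-TZVP//B3LYP-D3(BJ)/ma-def2-SVP (with p functions on hydrogen) in a conductor-like polarizable continuum model of acetonitrile was 0.8 kcal/mol too high, which counts as a hit.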